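Which bonds have to be made and broken in `COC(=O)O[C:1]1=[CH:9][CH:6]=[CH:8][C@:7]1(C)[C:5](=O)OC>>COC(=O)O[C:1]1=[C:7](C)[C@@H:8]([C:5](=O)OC)[CH:6]=[CH:9]1`? C5-C8 has to form and C5-C7 has to break, and these are the only two bonds that appear or vanish as drawn.

The step drawn here, read from left to right, is a [1,5]-sigmatropic shift of an acyl group around a cyclopentadiene ring.

What is the reactant? `COC(=O)O[C:1]1=[CH:9][CH:6]=[CH:8][C@:7]1(C)[C:5](=O)OC` has a five-membered carbon ring made of C1, C9, C6, C8 and C7. One double bond joins C1 and C9, a second joins C6 and C8, and a single bond between C9 and C6 links the two into a conjugated diene. C7 is the one saturated ring atom. It is a stereocentre, bonded to C1 and C8 in the ring.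

What sits at the reacting atoms? C7 bears a methyl group and a methyl ester group, attached through the carbonyl carbon C5. C5 carries its carbonyl oxygen and its methoxy group on both sides of the arrow. C1 bears a methyl carbonate group through an oxygen atom. C9, C6 and C8 each bear one hydrogen.

Where does C5 end up? C8 is the ring neighbour of C7, so the ester group passes to the adjacent ring atom, and the five ring atoms remain bonded in the same sequence.

What happens to the double bonds of the ring? C7-C1 rises to a double bond and C6-C9 rises to a double bond. C8-C6 drops to a single bond and C9-C1 drops to a single bond.

What is new in the product? In `COC(=O)O[C:1]1=[C:7](C)[C@@H:8]([C:5](=O)OC)[CH:6]=[CH:9]1`, C8 is the saturated ring atom and a new stereocentre, bearing one hydrogen and the methyl ester group, while C7 is a ring alkene carbon bearing the methyl group alone.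

Both barriers count from the reactant at its lowest located minimum, at B3LYP-D3(BJ)/def2-SVP in the gas phase, with geometries and harmonic frequencies of that level; in this class one molecule passes through the saddle point. Vibrations keep half a quantum each even at absolute zero: the zero-point energy; its change on the way to the saddle point goes into the barrier. The barrier goes from 29.3 kcal/mol in electronic energy to 27.8 kcal/mol with zero-point energy: by -1.5 kcal/mol. 145 reactions counted for the class: a median correction of -1.0 kcal/mol, four in five between -1.5 kcal/mol and -0.8 kcal/mol. What to try on a further reaction of the class: take off 1.0 kcal/mol, allow a margin of 0.5 kcal/mol; at least four cases in five stayed inside that. What the median correction gives here, 28.3 kcal/mol, misses the computed 27.8 kcal/mol by 0.5 kcal/mol: inside the margin.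

How often such an estimate holds was counted on some computed cases of the class; for further cases it may hold less often.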